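`Fc1cccc([C:4]([C:2]2=[C:7]([CH3:6])CCC2)=[O:3])c1`

The carbonyl carbon C4 of the ketone `[CH3:6][C:7]1=[C:2]([C:4](=[O:3])c2cccc(F)c2)CCC1` bears the doubly bonded oxygen O3, a benzene ring with fluorine meta to C4, and the ring carbon C2. C2 belongs to a five-membered carbocycle and is joined by a double bond to its ring neighbour C7. C7 bears the methyl carbon C6, and one of the three hydrogens on C6 is here called H6. Three methylene groups link C7 back to C2 and complete the ring. The reaction as drawn is `Fc1cccc([C:4]([C:2]2=[C:7]([CH3:6])CCC2)=[O:3])c1>>Fc1cccc(/[C:4](=[C:2]2\CCC[C:7]2=[CH2:6])[OH:3])c1`. The step drawn here, read from left to right, is a [1,5] sigmatropic shift of hydrogen from a methyl group, cis to the carbonyl group, to the oxygen of an enone or enal, giving a dienol. O3 and C6 stand at the two ends of a chain that runs through C4, C2 and C7, and H6 passes from one end of that chain to the other. The H6-C6 bond breaks and the H6-O3 bond forms. C6-C7 rises to a double bond, and C7-C2 drops to a single bond. C2-C4 rises to a double bond, and C4-O3 drops to a single bond. In the dienol `[CH2:6]=[C:7]1CCC/[C:2]1=[C:4](/[OH:3])c1cccc(F)c1`, C6 is a terminal methylene carbon, C4 bears a hydroxyl group beside the fluorinated benzene ring, and the two new carbon-carbon double bonds stand exocyclic on the neighbouring ring atoms C7 and C2. Geometries from B3LYP-D3(BJ)/def2-SVP; on them electronic energies in the gas phase, barriers from the reactant at its lowest located minimum. This step's barrier reads 28.1 kcal/mol at B3LYP-D3(BJ)/def2-SVP and 29.9 kcal/mol at B3LYP-D3(BJ)/def2-TZVP, a move by +1.8 kcal/mol. The median move among 225 steps of its class computed alike is +1.1 kcal/mol; the middle eight tenths reach from +0.7 kcal/mol to +1.7 kcal/mol: this step lies over the upper end of that span. Take the barrier at B3LYP-D3(BJ)/def2-SVP of a next step computed alike and add the median of its class; the barrier at B3LYP-D3(BJ)/def2-TZVP should lie within 0.6 kcal/mol of that: in eight of ten cases or more a counted step stayed within the allowance. The bare distance between this step's two barriers is 1.8 kcal/mol; the class's median added gives a sum of 29.2 kcal/mol, 0.7 kcal/mol away: outside the allowance. This step is itself among the 225 steps counted.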